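Which bonds have to be made and broken in `Fc1ccc([C:3]#[CH:5])cc1.C[BH:7]C>>C[B:7](C)/[CH:5]=[CH:3]/c1ccc(F)cc1`?

The step drawn here, read from left to right, is a hydroboration of an alkyne by a free monomeric borane, boron and hydrogen adding to one side over four centres.

C5-B7 and C3-H7 are the new bonds on the right, and B7-H7 is lost. C5-C3, drawn as a triple bond on the left, is drawn as a double bond on the right.

Which molecules stand on the two sides? The left side has two. One is a terminal alkyne built on a benzene ring, with fluorine on the ring carbon para to the alkyne. The other is dimethylborane, in which B7 bears two methyl groups and H7. The right side has one molecule, an alkenylborane.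

What sits at each reacting atom? On the left, C3 bears the ring and C5 bears a hydrogen. On the right, C5 bears that hydrogen and B7, the boron with its two methyl groups. C3 bears the ring and the former H7, which passes from B7.

How is the new double bond drawn? The dimethylboryl group on C5 and the ring on C3 stand trans across C5-C3.

By reaction energy is meant the difference between the separate, relaxed molecules of the two sides; one set of geometries, optimised at B3LYP-D3(BJ)/def2-SVP, serves both levels; electronic energies in the gas phase are used throughout.

This step's reaction energy reads -55.8 kcal/mol at B3LYP-D3(BJ)/def2-SVP and -51.6 kcal/mol at ωB97M-V/def2-TZVP; the shift is +4.2 kcal/mol.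

Within the class, over 104 counted steps, the median shift is +3.6 kcal/mol and eight of ten fall between +2.8 kcal/mol and +4.4 kcal/mol; this step, one of those counted, lies inside that span.

For a further step in this class, add 3.6 kcal/mol to its reaction energy at B3LYP-D3(BJ)/def2-SVP to estimate the one at ωB97M-V/def2-TZVP, with a margin of 0.8 kcal/mol (how far the span above reaches from its median); it is the shift's spread that the margin measures: how near either level comes to the true value is another matter.

This step by the rule: -55.8 kcal/mol plus 3.6 kcal/mol comes to -52.2 kcal/mol; the calculation at ωB97M-V/def2-TZVP has -51.6 kcal/mol; 0.6 kcal/mol apart, inside the margin.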